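`C/[N+:9]([CH2-:8])=[CH:4]\C.CCCC[C:5]#[CH:1]`

The ring to watch has five atoms: C4, N9, C8, C5 and C1, joined up in that order once the step is done. The reaction as drawn: `C/[N+:9]([CH2-:8])=[CH:4]\C.CCCC[C:5]#[CH:1]>>CCCC[C:5]1=[CH:1][C@@H:4](C)[N:9](C)[CH2:8]1`.

The step drawn here, read from left to right, is a 1,3-dipolar cycloaddition of an azomethine ylide to an alkyne.

Read the left side atom by atom. N9 carries the positive formal charge, a methyl group, a double bond to C4 and a single bond to C8. C8 is a methylene end with the negative formal charge. C4 holds a hydrogen and a methyl group. In the alkyne, C1 is the terminal carbon with its hydrogen and C5 carries the butyl chain, with a triple bond between them.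

Now the right side. Two bonds form, C4-C1 and C8-C5, and these close the ring. C4-N9 drops to a single bond. C1-C5 is triple on the left and double on the right. N9 and C8 carry no formal charge in the ring as drawn. C4 is a stereocentre there, still with its methyl group. N9 keeps its methyl group and C5 its butyl chain. The hydrogen on C1 stays on C1 in the drawing, and the hydrogen on C4 stays on C4. C8 keeps both of its hydrogens. The ring as drawn holds one double bond, C1-C5, so C1 is bonded to C4 and C5 to C8 on either side of it.

Some conventions for these notes, so that I can read them later. Unless the sentence names something else, read every energy as electronic energy at B3LYP-D3(BJ)/def2-SVP in the gas phase and every barrier as measured from the complex of the two partners. Also, by bond order is meant the Wiberg bond order in the IAO basis, by charge the IAO charge.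

Where does the transition state lie? The transition state lies at 25% of the stretch of the path in which the bonds change. Judged by how far the bond changes have come at the transition state, 16% on average (under 40% early, over 60% late), the transition state is early; the per cent of the stretch says where it lies on the way, which is another measure. Along the path the bonds change in one stage.

How high is the barrier to get there? The calculation finds a barrier that comes to 2.1 kcal/mol in electronic energy above the complex of the two partners at B3LYP-D3(BJ)/def2-SVP in the gas phase. Beside it stands a barrier that comes to 3.0 kcal/mol in electronic energy above the complex of the two partners at ωB97M-V/def2-TZVP//B3LYP-D3(BJ)/def2-SVP in the gas phase.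

What do C4-C1 and C8-C5 look like on the far side of the transition state? The point at 49% of the stretch of the path in which the bonds change has an electronic energy at B3LYP-D3(BJ)/def2-SVP in the gas phase of 4.0 kcal/mol below the complex of the two partners, with 2.26 Å for C4-C1 (bond order 0.46), 2.25 Å for C8-C5 (0.46).

Stay with C4-C1 and C8-C5. The point at 97% of that stretch has an energy of -58.0 kcal/mol, with 1.71 Å for C4-C1 (bond order 0.92), 1.61 Å for C8-C5 (0.94).

The path goes on beyond the point at 97% of that stretch: the energy there is still 19.7 kcal/mol above the minimum at the product end of the path. The step carries a reaction energy that comes to -77.7 kcal/mol in electronic energy between the minima at the two ends of the path at B3LYP-D3(BJ)/def2-SVP in the gas phase.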